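Notes to self on this step: `C/[CH:3]=[CH:7]/[CH:5]=[CH2:9].Clc1ccc(C[CH:2]=[O:6])cc1>>C[C@@H:3]1[CH:7]=[CH:5][CH2:9][O:6][C@@H:2]1Cc1ccc(Cl)cc1`.

Two bonds have to form, C3-C2 and C9-O6. No bond breaks outright in the drawing. C3 is the diene carbon that carries the methyl group, and C9 is the methylene end of the same chain. C2 is the carbonyl carbon and O6 its oxygen. C2-O6 drops to a single bond. C3-C7 drops to a single bond, C5-C9 drops to a single bond, and C7-C5 rises to a double bond. In the product, C3, C7, C5, C9, O6 and C2 make up a six-membered ring, with the methyl group on C3 and the chloroarene side chain on C2.

As drawn, from left to right, this step is a hetero-Diels-Alder reaction of a diene with a heterodienophile.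

The saddle point and the minima on both sides were optimised at B3LYP-D3(BJ)/def2-SVP. Every other level in these notes is a single point on those geometries. At the saddle point the reacting atoms form a ring of six atoms, and the shape is endo.

What does it cost to reach that saddle point? How far does the number differ from level to level on the same structures? And what does the reaction energy come to at each level?

Unless something else is named, barriers are counted from the separated molecules and given in electronic energy, in the gas phase, at B3LYP-D3(BJ)/def2-SVP.

In the calculation, the geometry's own level assigns this step a barrier that comes to 17.7 kcal/mol in electronic energy above the separated molecules at B3LYP-D3(BJ)/def2-SVP in the gas phase. The first single point gives the same saddle point a barrier that comes to 30.4 kcal/mol in electronic energy above the separated molecules at B3LYP/def2-SVP//B3LYP-D3(BJ)/def2-SVP in the gas phase. The remaining single point comes out with a barrier that comes to 24.0 kcal/mol in electronic energy above the separated molecules at ωB97M-V/def2-TZVP//B3LYP-D3(BJ)/def2-SVP in the gas phase.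

Now the two ends of the step, product against reactants. The geometry's own level yields a reaction energy that comes to -25.9 kcal/mol in electronic energy between the separate, relaxed molecules of the two sides at B3LYP-D3(BJ)/def2-SVP in the gas phase. The first single point gives a reaction energy that comes to -17.9 kcal/mol in electronic energy between the separate, relaxed molecules of the two sides at B3LYP/def2-SVP//B3LYP-D3(BJ)/def2-SVP in the gas phase. The remaining single point comes out with a reaction energy that comes to -27.1 kcal/mol in electronic energy between the separate, relaxed molecules of the two sides at ωB97M-V/def2-TZVP//B3LYP-D3(BJ)/def2-SVP in the gas phase.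

How far apart do the barriers stand, with the geometry's own level as the reference? Taking the levels in the same order, from B3LYP-D3(BJ)/def2-SVP to B3LYP/def2-SVP//B3LYP-D3(BJ)/def2-SVP the barrier, counted from the separated molecules, rises by 12.7 kcal/mol; both barriers are in electronic energy in the gas phase. For the remaining single point, from B3LYP-D3(BJ)/def2-SVP to ωB97M-V/def2-TZVP//B3LYP-D3(BJ)/def2-SVP the barrier, counted from the separated molecules, rises by 6.3 kcal/mol; both barriers are in electronic energy in the gas phase.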